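In `C[Si](C)(C)[C:6](=[CH2:5])[CH2:8][S@:1](C)=[O:4]>>C[Si](C)(C)[C:6]([CH2:5][O:4][S:1]C)=[CH2:8]` I have C5-O4 to make and C8-S1 to break. S1-O4 drops to a single bond. C5-C6 drops to a single bond. C6-C8 rises to a double bond. I walk the ring: S1, O4, C5, C6, C8, and back to S1. The reacting atoms form a ring of five atoms at the transition state.

Now the one change. In `[CH2:5]=[C:6]([CH2:8][S@:1](C)=[O:4])[Si](C)(C)C`, C6 carries a trimethylsilyl group. In `[CH2:5]=[C:6](C=O)[CH2:8][S@@:1](C)=[O:4]`, C6 carries a formyl group. That group is the one difference between the two members. C6 makes and breaks no bond to a new partner. Its double bond moves from C5 to C8. The group sits right next to both atoms that change partners: C5 takes on O4, and C8 parts from S1.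

What does swapping one group for the other do to the barrier? Does the new carbon-oxygen bond respond, or the breaking carbon-sulfur bond, or both? I leave those open.

For the energies here, the level is ωB97M-V/def2-TZVP//B3LYP-D3(BJ)/def2-SVP in the gas phase and the energies are given in electronic energy, unless something else is named; a barrier is counted from the reactant at its lowest located minimum. I go across the pair. From the formyl member to the trimethylsilyl member the barrier in electronic energy above the reactant at its lowest located minimum at ωB97M-V/def2-TZVP//B3LYP-D3(BJ)/def2-SVP in the gas phase goes up by 3.0 kcal/mol, from 24.2 kcal/mol to 27.2 kcal/mol.

Now the saddle points, one at a time. To compare them I fix my terms: by bond order is meant the Wiberg bond order in the IAO basis, by charge the IAO charge, at B3LYP-D3(BJ)/def2-SVP. Where on the path does each one sit? The transition state is central in both members.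

The group stands beside C5, the carbon that takes on oxygen. I begin with the new bond. How long is C5-O4 at each saddle point? C5-O4 at the transition state of the trimethylsilyl member, 2.07 Å, is longer than that bond at the transition state of the formyl member, 1.91 Å.

Then the bond that breaks. The group stands beside C8 too. How long is C8-S1? C8-S1 at the transition state of the formyl member, 2.34 Å, is shorter than that bond at the transition state of the trimethylsilyl member, 2.45 Å.

I set each member's two bonds against each other. How evenly do they change? I take the formyl member. At the transition state of the formyl member, C5-O4 and C8-S1 are about equally far along. I turn to the trimethylsilyl member. At the transition state of the trimethylsilyl member, C5-O4 is less advanced than C8-S1.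

Now charge, at the oxygen that reaches for C5. The charge on O4 at the transition state of the trimethylsilyl member, -0.69 e, is more negative than that at the transition state of the formyl member, -0.66 e. For the atoms of the breaking bond, the two members are about the same in the charge on C8 and the charge on S1, all at the transition state.

Where does the step end? The reaction energy in electronic energy between the separate, relaxed molecules of the two sides at ωB97M-V/def2-TZVP//B3LYP-D3(BJ)/def2-SVP in the gas phase for the trimethylsilyl member, 2.1 kcal/mol, is lower than that for the formyl member, 3.5 kcal/mol.

I check the barriers once more. The barrier in electronic energy above the reactant at its lowest located minimum at B3LYP-D3(BJ)/def2-SVP in the gas phase for the formyl member, 13.2 kcal/mol, is lower than that for the trimethylsilyl member, 16.0 kcal/mol.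

Does the C8-S1 distance at the transition state go along with the barrier in this pair?

In this pair the lower barrier in electronic energy above the reactant at its lowest located minimum at ωB97M-V/def2-TZVP//B3LYP-D3(BJ)/def2-SVP in the gas phase goes with the shorter C8-S1 distance at the transition state.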